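A: The bonds to make and break in `C[C@H:9](Br)[C:2](=[O:4])[CH:3]=[N+:6]=[N-:5]>>C[C@H:9](Br)[CH:3]=[C:2]=[O:4].[N:6]#[N:5]` are these: C9-C3 forms, C9-C2 breaks and C3-N6 breaks.

B: Take the left side. What is attached to what in `C[C@H](Br)C(=O)C=[N+]=[N-]`?

A: C2 is a carbonyl carbon, double-bonded to O4. On one side it holds C9, which carries a methyl group, a bromine atom and a hydrogen. On the other side it holds C3, which carries one hydrogen and the diazo group. N6 stands on C3 with a formal plus charge, and N5 sits at the end of the chain with a formal minus charge.

B: Where does C9 end up?

A: On C3. It goes across from C2 to the neighbouring carbon and takes its methyl group, its bromine and its hydrogen along.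

B: And what remains at C2 and C3 once that has happened?

A: C3-N6 breaks, and N6 and N5 depart as dinitrogen, `N#N`. C2-C3 rises to a double bond. The other product, `C[C@H:9](Br)[CH:3]=[C:2]=[O:4]`, is a ketene: C3 holds C9 and one hydrogen, and C2 is bonded to C3 and O4.

B: What about the remaining bonds in the chain?

A: N6-N5 is drawn double in the reactant and triple in dinitrogen. C2-O4 stands as a double bond on both sides as drawn.

B: All of these changes belong to one step, with one saddle point on the way to the two products. How high is it?

A: No structure was relaxed in a solvent: each number there rests on single points at the gas-phase geometries and is set against the gas phase; energies are electronic, at B3LYP-D3(BJ)/def2-SVP, the barrier counted from the minimum at the reactant end of the path; 0.5 kcal/mol or less counts as about the same. The calculation finds a barrier of 45.4 kcal/mol in the gas phase.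

B: With the conductor-like model, acetonitrile lowers the barrier by 0.8 kcal/mol; toluene lowers it by 0.5 kcal/mol: the second counts as about the same as in the gas phase.

A: With SMD, acetonitrile leaves the barrier unchanged to the tenth of a kcal/mol; toluene raises it by 0.6 kcal/mol: the first counts as about the same as in the gas phase.

B: The two continuum models part most for toluene: SMD gives a barrier 1.1 kcal/mol higher than the conductor-like model.

A: Charges are IAO charges.

B: The labelled atoms are C9, the carbon that shifts; C2 and O4 of the carbonyl group; C3, the diazo carbon; and N6 and N5 of the diazo group; at them C9-C3 forms, C9-C2 breaks, C3-N6 breaks, C2-C3 rises to a double bond and N6-N5 rises to a triple bond.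

A: The labelled atoms bear 0.31 e less charge, whatever its sign, at the transition state than at the reactant end of the path. Of every 100 steps computed alike whose labelled atoms bear over 0.10 e less charge, signs aside, at the transition state, acetonitrile in the conductor-like model lowers the barrier in 31, leaves it about the same in 36 and raises it in 33: this step is one of the 31 with the lower barrier; in SMD acetonitrile leaves this step's barrier about the same. On the same geometries the more reliable ωB97M-V/def2-TZVP gives this step a gas-phase barrier of 35.2 kcal/mol.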